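In `C[NH:2][CH2:6]/[N:5]=[C:1](/N)O>>C[NH:2][C@@:1](N)(O)[N:5]=[CH2:6]`, the bond to be made is N2-C1 and the bond to be broken is C6-N2. In this step a carbon-nitrogen bond forms, a carbon-nitrogen bond breaks, a carbon-nitrogen single bond becomes a double bond and a carbon-nitrogen double bond becomes a single bond; the steps of its class, steps that start from one molecule, taken from a public data set and computed anew, all share this pattern of bonds between the same elements. For the class it counts which bonds change and which of them share an atom, nothing else in the molecule; no member has more than 10 non-hydrogen atoms.

What is the reactant? It is an open chain of seven non-hydrogen atoms, with no ring and no formal charge as drawn. A methyl group sits on N2, which also carries one hydrogen and is joined to the methylene carbon C6. C6 is joined in turn to N5, and N5 is double-bonded to C1. C1 carries an amino group and a hydroxyl group, which gives it three neighbours, all of them heteroatoms.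

What happens to the two bonds at N5? C1-N5 drops to a single bond, and C6-N5 rises to a double bond.

What is new in the product? It is an open chain of the same atoms, and N2 now stands on C1. C6 has become a terminal methylene carbon, with N5 as its one neighbour. C1 now bears four different groups by four single bonds: N2 with its methyl group, N5, the amino group and the hydroxyl group. It is a stereocentre as drawn.

Which ring belongs to this step? At the saddle point, N2, C1, N5 and C6 form a ring of four atoms.

Counted from the minimum at the reactant end of the path: electronic energies, gas phase, geometries from B3LYP-D3(BJ)/def2-SVP throughout. This step's barrier is 69.4 kcal/mol at B3LYP/def2-SVP and 68.6 kcal/mol at B3LYP-D3(BJ)/def2-SVP: it moves by -0.8 kcal/mol. Of its class 116 steps are computed alike: for them that move has a median of -0.7 kcal/mol, and eight of ten lie between -2.3 kcal/mol and 0.0 kcal/mol: this step lies inside that span. The class's median move, -0.7 kcal/mol, is smaller than the allowance, so it is the allowance that counts; for a next step of this class computed alike, add the class's median to its barrier at B3LYP/def2-SVP and allow 1.6 kcal/mol either way for the barrier at B3LYP-D3(BJ)/def2-SVP: it held in eight of ten or more of these steps. If nothing is added, this step's barrier at B3LYP/def2-SVP is 0.8 kcal/mol off the one at B3LYP-D3(BJ)/def2-SVP; the class's median added gives a sum of 68.7 kcal/mol, 0.1 kcal/mol away: within the allowance. This step is one of the 116 steps counted.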